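Student: What happens between these two molecules, how far is the barrier of this step corrected, and what margin do I keep on a further step of its class?

Tutor: Read the drawing as it stands, `OC[c:3]1nc[cH:2][n:4][n:8]1.Fc1ccc(C[C:1]#[CH:7])cc1>>OC[c:3]1nc[cH:2][c:1](Cc2ccc(F)cc2)[cH:7]1.[N:4]#[N:8]`: a hydroxymethyl group sits on C3 and a hydrogen on C2, while C1 carries a methylene group tied to a para-fluorophenyl ring and C7 carries a hydrogen. As drawn, from left to right, this step is a Diels-Alder reaction of a triazine or pyridazine with an alkyne in which dinitrogen leaves in the same kinetic step. From the saddle point the path followed at this level leads down to the aromatic ring and dinitrogen; at the bicyclic adduct's geometry, far below the saddle point, it crosses a nearly flat shelf, falling only a little, without stopping at a minimum: on this path cycloaddition and loss of dinitrogen are one step.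

The ring molecule is a triazine, a six-membered ring with three nitrogen atoms. On one side of the ring, C3 is bonded to N8, N8 to N4 and N4 to C2. On the other side, C3 and C2 are linked through an unlabelled nitrogen and an unlabelled ring carbon bearing a hydrogen. The other molecule is a terminal alkyne, with a triple bond between C1 and C7. Two new carbon-carbon bonds are drawn: C3-C7 forms and C2-C1 forms. Two bonds of the triazine ring are lost: C3-N8 breaks and N4-C2 breaks. N8 and N4, bonded to each other, leave the ring as dinitrogen, a separate molecule with a triple bond. What is new in the product is a pyridine ring of six atoms, closed by C3-C7 and C2-C1, with the former triple bond between C1 and C7 now a bond of that ring. In it C3 bears the hydroxymethyl group, C1 the fluorobenzyl group, and C2 and C7 one hydrogen each.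

Both barriers start from the separated molecules; B3LYP-D3(BJ)/def2-SVP is the level of geometries, harmonic frequencies and energies alike; the gases are ideal, 1 atm each, 298.15 K; in this class two molecules meet at the saddle point. To reach a free energy of activation the electronic barrier is corrected for zero-point energy, for thermal enthalpy and, through minus the temperature times its change, for entropy. This step's barrier: 15.2 kcal/mol in electronic energy, 30.8 kcal/mol in free energy; the correction is +15.6 kcal/mol. Two molecules become one unit at the saddle point, so free motion turns into vibration: the entropy term alone comes to +15.0 kcal/mol. Counted over 296 of the class's steps, the correction has a median of +14.1 kcal/mol; the middle four fifths reach from +12.9 kcal/mol to +15.4 kcal/mol; the step told here lies over that range. The electronic barrier of a further step, raised by 14.1 kcal/mol, estimates the barrier in free energy; the margin, 1.3 kcal/mol, was enough for at least four in five counted steps. Checked on this step itself: 29.3 kcal/mol from the rule, 30.8 kcal/mol from the calculation, a distance of 1.5 kcal/mol, outside the margin.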